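`[n:4]1([c:8]2[O:5]S(=O)(C[C@@H](c3cc(c(cc3)Br)C)c2c(C2CC2)[n:3]1)=O)-[c:7]1[cH:2]ccc[c:6]1Cl`
`c1[cH:15][c:9](-[c:16]2[n:14]c(C3CCN(C(C)C)CC3)cc3[c:10]2[CH2:17]NC(=O)N3c2c(Cl)cccc2Cl)[c:12]([Cl:11])cc1`

My first ring system is a pyrazole fused to a sultone ring, and its N4 is joined by a single bond to C7 of a chlorophenyl ring: `[n:4]1([c:8]2[O:5]S(=O)(C[C@@H](c3cc(c(cc3)Br)C)c2c(C2CC2)[n:3]1)=O)-[c:7]1[cH:2]ccc[c:6]1Cl`, case A. The second is a pyridine fused to a cyclic urea, and its C16 is joined by a single bond to C9 of another chlorophenyl ring: `c1[cH:15][c:9](-[c:16]2[n:14]c(C3CCN(C(C)C)CC3)cc3[c:10]2[CH2:17]NC(=O)N3c2c(Cl)cccc2Cl)[c:12]([Cl:11])cc1`, case B. In each the step is a rotation around the bond linking two aromatic rings, through the plane. Both axes carry the same kind of ends, a chlorophenyl ring on one side and a fused ring system with a bare ring nitrogen on the other. Both geometries and energies were produced by OrbMol v2, a neural network potential. The ends differ in the atom at the axis: case A starts from a pyrazole nitrogen, case B from a pyridine carbon. The fused edge differs too, with O5 of the sultone attached to C8 in case A, and a methylene carbon of the urea ring, bearing H17, attached to C10 in case B. The molecules differ in more than the groups beside the axis. Out at the edges, case A has a cyclopropyl group on the pyrazole and a bromomethylphenyl group on the sultone ring, while case B has an isopropylpiperidine on the pyridine and a dichlorophenyl group on a urea nitrogen.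

Take case A first, atom by atom. Around N4-C7 of case A, C6 bears a chlorine, C2 bears a hydrogen, C8 belongs to a fused ring and N3 is bare. Going through the plane brings C8 of case A past C2 and N3 past C6. In the starting form the twist of one ring against the other of case A is about 60°, at the top of the barrier 0°, in the final form about 75°. On the edge where C8 of case A faces C2, the closest contact at the top of the barrier is O5···H2 at 2.10 Å. Gas-phase electronic energy is meant, measured from the starting minimum. The turn through the plane costs a barrier of 7.7 kcal/mol for case A. Each barrier comes from one starting conformer only. And where does the far side of the turn land? Counted from the start, the final form of case A is 1.0 kcal/mol higher. The potential was fitted to ωB97M-V/def2-TZVPD.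

Now case B, where both axis atoms are carbons. Of the four atoms beside the axis of case B, C10 belongs to a fused ring, N14 is bare, C12 bears a chlorine and C15 bears a hydrogen. In the flat form of case B C10 lines up with C15, and N14 with C12. At the top of the barrier the angle between the two ring planes of case B comes to 7°; it is about 75° in the starting form and about 75° in the final form. The torsion C10-C16-C9-C12 of case B is 172° at the top of the barrier. On the edge where C10 of case B faces C15, the closest contact at the top of the barrier is H17···H15 at 1.79 Å. On the edge where N14 of case B faces C12, the closest contact at the top of the barrier is N14···Cl11 at 2.78 Å. The angle C10-C16-C9 of case B reads 126° at the top of the barrier, against 120° in the starting form and 120° in the final form. At the top of the barrier C16-C9 of case B comes to 1.51 Å; it is 1.49 Å in the starting form and 1.49 Å in the final form. The path here passes through a saddle point 15.8 kcal/mol above the start for case B. The end of case B lies at 0.3 kcal/mol against the start, which counts as level. Each molecule has a single computed saddle point here, and others may exist. Now the two cases together. Case B has the higher barrier, 8.1 kcal/mol above that of case A.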